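One bond has to be made and none broken in `C[N+:5](=[CH2:2])[C-:9](C#N)[C:1](C1OCCO1)=[O:8]>>C[N:5]1[CH2:2][O:8][C:1](C2OCCO2)=[C:9]1C#N`: C2-O8 forms. The drawn bond orders change elsewhere too. N5-C2 drops to a single bond, C1-O8 drops to a single bond, and C9-C1 rises to a double bond.

As drawn, from left to right, this step is a ring closure of an acyl azomethine ylide to a 4-oxazoline.

Read the reactant atom by atom. N5 carries a methyl group and the positive formal charge, and it is joined to the methylene carbon C2 by a double bond and to C9 by a single bond. C9 carries the negative formal charge and the cyano group, and its third bond goes to the carbonyl carbon C1. C1 holds O8 by a double bond and bears a ring with two oxygens. That ring has five members and stands alike on both sides of the arrow.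

The atoms C2, N5, C9, C1 and O8 form an open chain in the reactant, with C2 and O8 as its two ends. Joining those ends closes the new ring of the product, and this new ring has five members as drawn. In the product the formal charges are gone, and N5 carries three single bonds. The ring double bond stands between C9 and C1, and O8 is a ring oxygen with single bonds to C1 and C2.

Now the terms for the numbers. What follows is electronic energy at B3LYP-D3(BJ)/def2-SVP in the gas phase wherever nothing else is named, with each barrier counted from the minimum at the reactant end of the path. By bond order is meant the Wiberg bond order in the IAO basis. The path has a single stage.

The bond to watch is C2-O8. What distance separates C2 and O8 near the start of the stretch, and what energy goes with it? At 1% of the stretch of the path in which the bonds change the electronic energy at B3LYP-D3(BJ)/def2-SVP in the gas phase is 7.6 kcal/mol above the minimum at the reactant end of the path, with C2-O8 at 2.43 Å (bond order 0.15).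

Where does the transition state lie? The transition state comes at 49% of the stretch of the path in which the bonds change.

How high does it stand? In the calculation the climb comes out as a 10.3 kcal/mol barrier in electronic energy above the minimum at the reactant end of the path at B3LYP-D3(BJ)/def2-SVP in the gas phase. Beside it stands an 8.1 kcal/mol barrier in electronic energy above the minimum at the reactant end of the path at ωB97M-V/def2-TZVP//B3LYP-D3(BJ)/def2-SVP in the gas phase.

How much of the bond change has happened at the transition state? Judged by how far the bond change has come at the transition state, 34% (under 40% early, over 60% late), the transition state is early; the per cent of the stretch says where it lies on the way, which is another measure.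

At what point of the stretch does the new bond pass the middle of its change? C2-O8 reaches half of its change at 62% of the stretch of the path in which the bonds change.

What do C2 and O8 look like on the far side of the transition state? At 78% of the stretch of the path in which the bonds change the electronic energy at B3LYP-D3(BJ)/def2-SVP in the gas phase is 6.3 kcal/mol above the minimum at the reactant end of the path, with C2-O8 at 1.72 Å (bond order 0.67). At 78% of that stretch the path is not yet at its end: the energy there lies 8.1 kcal/mol above the minimum at the product end of the path. Then comes a reaction energy of -1.8 kcal/mol in electronic energy between the minima at the two ends of the path at B3LYP-D3(BJ)/def2-SVP in the gas phase.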